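`C1OC[CH2:4][O:8]1`

Three bonds are at stake as drawn: C4-H4a breaks, C4-H4b breaks, and H4a-H4b forms. Both hydrogens leave the same carbon, C4, a ring methylene group of `[CH2:4]1COC[O:8]1` that is bonded to the ring oxygen O8. The whole step reads `C1OC[CH2:4][O:8]1>>C1OC[C-:4]=[O+:8]1.[H][H]`.

What remains once the two hydrogens are gone? The products are `[H][H]` and `[C-:4]1=[O+:8]COC1`, in which C4 carries no hydrogen and a formal negative charge, while O8 carries a formal positive charge. The bond C4-O8 rises to a double bond in the drawn product. The five-membered ring of the starting molecule stays closed throughout.

How are the reacting atoms arranged at the saddle point? C4, H4a and H4b form a three-membered ring there, and the changing bond to O8 lies outside that ring.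

On which structures do the energies stand? The saddle point and the minima on both sides of it were optimised at B3LYP-D3(BJ)/def2-SVP, and every other level is a single point on those structures. The convention for what comes next is this: barriers are counted from the minimum at the reactant end of the path; unless something else is named they are given in electronic energy, in the gas phase, at B3LYP-D3(BJ)/def2-SVP.

How high is the barrier to this loss of two hydrogens from one carbon, and how does the number differ from one level to another? The shifts come ahead of the barriers themselves, with the geometry's own level as the point of reference each time.

What happens when the same calculation is repeated at the level named without the dispersion term? In the calculation, set against B3LYP-D3(BJ)/def2-SVP, B3LYP/def2-SVP//B3LYP-D3(BJ)/def2-SVP moves the barrier, counted from the minimum at the reactant end of the path, by 0.7 kcal/mol, which counts as about the same, both in electronic energy in the gas phase.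

What does the next level do, one with a different name in both of its parts? Here, set against B3LYP-D3(BJ)/def2-SVP, M06-2X/def2-TZVP//B3LYP-D3(BJ)/def2-SVP raises the barrier, counted from the minimum at the reactant end of the path, by 6.4 kcal/mol, both in electronic energy in the gas phase.

And the remaining level? For this one, set against B3LYP-D3(BJ)/def2-SVP, ωB97M-V/def2-TZVP//B3LYP-D3(BJ)/def2-SVP raises the barrier, counted from the minimum at the reactant end of the path, by 3.5 kcal/mol, both in electronic energy in the gas phase.

Which barriers stand behind these shifts? In the same order of levels, with the saddle point and the minima on both sides kept as optimised at B3LYP-D3(BJ)/def2-SVP, the barrier in electronic energy above the minimum at the reactant end of the path in the gas phase comes to 83.9 kcal/mol at B3LYP-D3(BJ)/def2-SVP, 84.6 kcal/mol at B3LYP/def2-SVP, 90.4 kcal/mol at M06-2X/def2-TZVP and 87.5 kcal/mol at ωB97M-V/def2-TZVP.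

How does the energy of the product minimum stand against that of the reactant minimum? The geometry's own level yields a reaction energy of 70.9 kcal/mol in electronic energy between the minima at the two ends of the path at B3LYP-D3(BJ)/def2-SVP in the gas phase. The single points then give a reaction energy of 70.5 kcal/mol in electronic energy between the minima at the two ends of the path at B3LYP/def2-SVP//B3LYP-D3(BJ)/def2-SVP in the gas phase. Next comes a reaction energy of 70.9 kcal/mol in electronic energy between the minima at the two ends of the path at M06-2X/def2-TZVP//B3LYP-D3(BJ)/def2-SVP in the gas phase. The series closes with a reaction energy of 69.0 kcal/mol in electronic energy between the minima at the two ends of the path at ωB97M-V/def2-TZVP//B3LYP-D3(BJ)/def2-SVP in the gas phase.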